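Start with the drawing: `C[C:7](=[CH:5][CH-:10][N+:4](c1cccc(Cl)c1)=[CH2:2])[CH3:3]>>C[C:7](/[CH:5]=[CH:10]\[N:4](c1cccc(Cl)c1)[CH3:2])=[CH2:3]`. C3 is a methyl group on C7, and C7 also carries a second methyl group and a double bond to C5. C5 is joined to C10, the carbon with the formal negative charge, and C10 to N4, the atom with the formal positive charge. N4 bears an aryl ring with a chlorine meta to the nitrogen, and a double bond to the methylene carbon C2.

The step drawn here, read from left to right, is a [1,6] shift of hydrogen from a methyl group, cis to the dipole on the far carbon of the vinyl group, to the methylene end of a vinyl azomethine ylide, giving an N-methyl-1-aminodiene.

H3 starts on C3 and ends on C2, so H3-C3 breaks and H3-C2 forms. In the drawing, C3-C7 and C5-C10 each rise to a double bond, while C7-C5 and N4-C2 each drop to a single bond. What has to be known? How long are the two bonds to H3 at the transition state, and how far has each come?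

The two ends of the path have H3-C3 at 1.12 Å at the reactant end of the path and H3-C2 at 1.10 Å at the product end of the path. The optimised saddle point has lengths of 1.56 Å for H3-C2 and 1.25 Å for H3-C3 at the transition state. A length alone leaves open how far a bond has changed, and for that a scale is needed: the bond orders are of Wiberg's kind, in the IAO basis and the charges are IAO charges, at B3LYP-D3(BJ)/def2-SVP. The saddle point carries H3-C3 with a bond order of 0.62 at the transition state and H3-C2 with a bond order of 0.32. H3-C3 has covered 31% of the way to its product bond order, and H3-C2 has covered 29% of the way to its product bond order. At the transition state, H3-C3 and H3-C2 are about equally far along, and the step has a synchronicity of 0.97 at the transition state.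

What of the skeleton? For the two bonds drawn double in the product, the saddle point has C3-C7 with a bond order of 1.24 at the transition state and C5-C10 with a bond order of 1.40. For the two drawn double in the reactant, it has C7-C5 with a bond order of 1.46 and N4-C2 with a bond order of 1.21.

Does H3 change its charge on the way? The migrating atom has a charge of 0.13 e on H3 at the reactant end of the path and a charge of 0.14 e on H3 at the transition state.

Where between reactant and product does the saddle point lie? The two forming and breaking bonds have made 30% of their change in bond order on average, and this is an early transition state. Is there any intermediate stage to look for? The path has a single stage.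

How high is the climb? For the energies, unless something else is named, an energy here is an electronic energy at PBE0-D3(BJ)/def2-TZVP on geometries from B3LYP-D3(BJ)/def2-SVP in the gas phase and a barrier is counted from the reactant at its lowest located minimum. The calculation gives a barrier of 4.2 kcal/mol in electronic energy above the reactant at its lowest located minimum at PBE0-D3(BJ)/def2-TZVP//B3LYP-D3(BJ)/def2-SVP in the gas phase. And where does the step end? The path closes with a reaction energy that comes to -25.3 kcal/mol in electronic energy between the reactant and the product, each at its lowest located minimum at PBE0-D3(BJ)/def2-TZVP//B3LYP-D3(BJ)/def2-SVP in the gas phase.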